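A: For `CO/[CH:8]=[CH:6]/[C:7](c1ccccc1)=[CH:1]\[CH3:9]>>CO[CH2:8]/[CH:6]=[C:7](/c1ccccc1)[CH:1]=[CH2:9]`, how high is the barrier, and how much does that number depend on the level of theory?

B: Begin with the bonds. H9 is bonded to C9 in the reactant and to C8 in the product, so H9-C9 breaks and H9-C8 forms. Now read the chain: C9, C1, C7, C6 and C8 are five carbons in a row. C9 is the methyl carbon at one end, C8 at the other end carries the methoxy group, and C7 in the middle carries the phenyl ring. Look next at the double bonds as drawn. The reactant has them at C8-C6 and C1-C7, and the product has them at C7-C6 and C9-C1. So C6-C8 drops to a single bond, C1-C7 drops to a single bond, C7-C6 rises to a double bond and C9-C1 rises to a double bond.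

As drawn, from left to right, this step is a [1,5]-sigmatropic hydrogen shift.

The saddle point and the minima on both sides were optimised at B3LYP-D3(BJ)/def2-SVP, and every other level here is a single-point energy on those structures. Three questions stay open. How far does the barrier differ from one level to the next? How high is it at each level? And how large is the reaction energy? The setting, unless another is named: electronic energy, B3LYP-D3(BJ)/def2-SVP, the gas phase, with a barrier measured from the reactant at its lowest located minimum.

Take the other levels one at a time. Begin with the two whose names open with the same letters as the geometry's own: going from B3LYP-D3(BJ)/def2-SVP to B3LYP/6-31G(d)//B3LYP-D3(BJ)/def2-SVP, in electronic energy in the gas phase, raises the barrier, counted from the reactant at its lowest located minimum, by 1.8 kcal/mol. For the second of this pair, going from B3LYP-D3(BJ)/def2-SVP to B3LYP/def2-SVP//B3LYP-D3(BJ)/def2-SVP, in electronic energy in the gas phase, moves the barrier, counted from the reactant at its lowest located minimum, by 0.6 kcal/mol: the two values count as about the same. A new name comes next, and going from B3LYP-D3(BJ)/def2-SVP to PBE0-D3(BJ)/def2-TZVP//B3LYP-D3(BJ)/def2-SVP, in electronic energy in the gas phase, moves the barrier, counted from the reactant at its lowest located minimum, by 0.8 kcal/mol: the two values count as about the same. The last two names open with the same Greek letter. For the first of them, going from B3LYP-D3(BJ)/def2-SVP to ωB97M-V/def2-TZVP//B3LYP-D3(BJ)/def2-SVP, in electronic energy in the gas phase, raises the barrier, counted from the reactant at its lowest located minimum, by 3.3 kcal/mol. For the second, going from B3LYP-D3(BJ)/def2-SVP to ωB97X-D/def2-TZVP//B3LYP-D3(BJ)/def2-SVP, in electronic energy in the gas phase, raises the barrier, counted from the reactant at its lowest located minimum, by 2.9 kcal/mol.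

So how high is the climb at each level? Keeping the structures of the saddle point and of the minima on both sides as B3LYP-D3(BJ)/def2-SVP gave them, the barrier in electronic energy above the reactant at its lowest located minimum in the gas phase is 39.3 kcal/mol at B3LYP-D3(BJ)/def2-SVP, 41.1 kcal/mol at B3LYP/6-31G(d), 39.9 kcal/mol at B3LYP/def2-SVP, 38.5 kcal/mol at PBE0-D3(BJ)/def2-TZVP, 42.6 kcal/mol at ωB97M-V/def2-TZVP and 42.2 kcal/mol at ωB97X-D/def2-TZVP.

That leaves the two ends of the path. The step has a 9.3 kcal/mol reaction energy at B3LYP-D3(BJ)/def2-SVP in the gas phase, in electronic energy, between the reactant and the product, each at its lowest located minimum. In the same order of levels, next stand an 8.9 kcal/mol reaction energy at B3LYP/6-31G(d)//B3LYP-D3(BJ)/def2-SVP in the gas phase, in electronic energy, between the reactant and the product, each at its lowest located minimum and a 9.5 kcal/mol reaction energy at B3LYP/def2-SVP//B3LYP-D3(BJ)/def2-SVP in the gas phase, in electronic energy, between the reactant and the product, each at its lowest located minimum. Then come a 9.0 kcal/mol reaction energy at PBE0-D3(BJ)/def2-TZVP//B3LYP-D3(BJ)/def2-SVP in the gas phase, in electronic energy, between the reactant and the product, each at its lowest located minimum and a 7.7 kcal/mol reaction energy at ωB97M-V/def2-TZVP//B3LYP-D3(BJ)/def2-SVP in the gas phase, in electronic energy, between the reactant and the product, each at its lowest located minimum. The last entry is an 8.3 kcal/mol reaction energy at ωB97X-D/def2-TZVP//B3LYP-D3(BJ)/def2-SVP in the gas phase, in electronic energy, between the reactant and the product, each at its lowest located minimum.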